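The groups next to the metal open the reading of this step: `[CoH:4]<-1(<-[C-:3]#[O+])(<-[CH:2](CN(C2NCCN=2)c2c(Br)cccc2Br)=[CH2:1]1)(<-[P:5](c1ccccc1)(c1ccccc1)c1ccccc1)<-[C-]#[O+]>>[Co:4](<-[C-:3]#[O+])([C@@H:2](CN(c1c(Br)cccc1Br)C1=NCCN1)[CH3:1])(<-[P:5](c1ccccc1)(c1ccccc1)c1ccccc1)<-[C-]#[O+]`. In the starting complex Co4 bears triphenylphosphine and two carbon monoxide ligands. Co4 also holds H4 and the alkene C1-C2, and C2 carries a side chain ending in a nitrogen that bears an imidazoline ring and a phenyl ring with a bromine atom on each carbon beside the nitrogen. An arrow shows a ligand atom that lends electrons to the metal, and neighbouring carbons with arrows are held side-on as one unit. As drawn, the step is an insertion of an alkene into a cobalt-hydrogen bond that gives the branched alkyl. C1-H4 forms, and Co4-H4 and Co4-C1 pass into an agostic contact. In the end drawing C2 is bonded to Co4, C1 is a methyl carbon, and C2 is a stereocentre carrying Co4, C1, a hydrogen and the side chain. Behind both energies and geometries stands OrbMol v2, which is a neural network potential; OrbMol v2 imitates ωB97M-V/def2-TZVPD, and a small network trained at this level on like steps corrected geometries and energies alike. The drawing leaves several matters open. Which spin state does the complex carry? The complex was computed as a singlet at all three points. How many arrangements of the ligands are in play? One arrangement of the ligands was computed. What of the imidazoline ring and the bromine atoms as reaction sites? No other reactive group of the molecule was tried. From what point in the cycle does the step start? This is a single step of the cycle, from a complex treated as already formed. How does the alkene lie against the metal and its hydrogen? The alkene starts turned across the bond from Co4 to H4 and has not fully lined up at the transition state. Where does the phosphorus stand relative to the moving hydrogen? On Co4, P5 starts beside H4, and at the end it still stands beside H4. What holds the new methyl group at the end? At the end H4 and C1 are held by Co4 in an agostic contact that is not drawn. Now the shape at the three points, starting with the bonds that leave the metal. Co4-H4 goes from 1.47 Å in the reactant form to 1.48 Å in the transition state and to 1.76 Å in the product form. Co4-C1 is 2.07 Å in the reactant form, 2.10 Å at the transition state and 2.21 Å in the product form. The new bond and the old alkene come next. At the saddle point C1-H4 is 1.70 Å, in the product form 1.16 Å, and in the reactant form C2-C1 is 1.39 Å, at the transition state 1.40 Å, in the product form 1.50 Å. The angle Co4-H4-C1 is 82° at the transition state, and at the saddle point the angle C2-Co4-H4 comes to 87°. The metal keeps its other contacts. At the transition state Co4-C2 is 2.05 Å, in the product form 1.95 Å, and Co4-C3 goes from 1.81 Å in the reactant form to 1.78 Å in the transition state and to 1.76 Å in the product form. Last come the energies. Gas-phase electronic energy is meant, counted from the first minimum. The step crosses a saddle point 8.1 kcal/mol above the start. One initial conformer stands behind the barrier. The second minimum sits 4.0 kcal/mol below the first, and the same saddle point costs 12.1 kcal/mol for the reverse step. The electronic energies contain no zero-point energy, while a hydrogen moves in this step. Which carbon ends on cobalt was set by the drawing and not found by the calculation.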